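Let us read the starting material, `O=[N+]([O-])[c:13]1[c:12]([O:6][CH2:11][CH:1]=[CH2:2])[cH:10][cH:5][cH:8][cH:3]1`, as it is drawn. You have a six-membered carbon ring. C13 carries a nitro group, and its neighbour C12 carries the oxygen O6. From O6 hangs an allyl chain: the methylene C11, then C1, then the terminal methylene C2. What sits on the other side of C12? C10, a ring carbon with one hydrogen. Keep your eye on that atom.

Now the product, `O=[N+]([O-])[C:13]1=[CH:3][CH:8]=[CH:5][C@@H:10]([CH2:2][CH:1]=[CH2:11])[C:12]1=[O:6]`. The allyl chain has moved. It is attached to C10 through C2, and C10 has become a stereocentre with four single bonds. O6 has stayed on C12 and is drawn there as a carbonyl oxygen. The nitro group is still on C13, next to that carbonyl carbon.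

Which bonds must change? C10-C2 forms. O6-C11 breaks. C12-O6 rises to a double bond, and so does C11-C1, while C1-C2 drops to a single bond. Go round these atoms, C10, C2, C1, C11, O6, C12, and you have the six-membered ring of the transition state, which the calculation finds as a chair. The other bonds on the list of changes belong to the carbon ring of the starting material and, except for C10-C12, lie outside that ring of six.

Three questions are open. Where on the path does the transition state lie? How high is it? And do the bond that breaks and the bond that forms change together, or one after the other?

Two conventions, then we walk. In what follows, by bond order is meant the Wiberg bond order in the IAO basis, by charge the IAO charge. Also, energies are given in electronic energy at B3LYP-D3(BJ)/def2-SVP in the gas phase, unless something else is named, and a barrier is counted from the minimum at the reactant end of the path.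

Start at the reactant end and look at two distances, the gap from C10 to C2 and the ether link from O6 to C11. The computed path shows that 2% into the stretch of the path in which the bonds change, the electronic energy at B3LYP-D3(BJ)/def2-SVP in the gas phase stands at 13.9 kcal/mol above the minimum at the reactant end of the path; C10-C2 is 2.62 Å long (bond order 0.05), O6-C11 is 1.53 Å long (0.84).

Where is the top? Keep watching the same two distances, and the calculation tells you that the transition state comes at 54% of the stretch of the path in which the bonds change. The climb to that point comes out as a 33.6 kcal/mol barrier in electronic energy above the minimum at the reactant end of the path at B3LYP-D3(BJ)/def2-SVP in the gas phase. On the same geometries, a second treatment of the energy yields a 38.7 kcal/mol barrier in electronic energy above the minimum at the reactant end of the path at ωB97M-V/def2-TZVP//B3LYP-D3(BJ)/def2-SVP in the gas phase.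

Now the question of sequence. You have one bond to make and one to lose in the same ring of six atoms. Which moves when? Judged by the bond orders, along the path O6-C11 changes before C10-C2. Do you want that in figures? Then note that O6-C11 reaches half of its change at 37% of the stretch of the path in which the bonds change, while C10-C2 reaches half of its change at 62% of that stretch.

Last, go to the product end. Ask of the molecule there how close C2 has come to C10, and what remains between O6 and C11. In the calculation, 96% into the stretch of the path in which the bonds change, the electronic energy at B3LYP-D3(BJ)/def2-SVP in the gas phase stands at 21.1 kcal/mol above the minimum at the reactant end of the path; C10-C2 is 1.67 Å long (bond order 0.84), O6-C11 is 2.50 Å long (0.04).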